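`O=C[C:3]1=[CH:5][CH2:1][S:8][CH:9]=[CH:7]1`

Notes for later, so I can rebuild this from the drawing. One bond has to break, S8-C1, and none has to form between atoms that start out unbonded. The reaction as drawn: `O=C[C:3]1=[CH:5][CH2:1][S:8][CH:9]=[CH:7]1>>O=C/[C:3]([CH:5]=[CH2:1])=[CH:7]/[CH:9]=[S:8]`.

The left side is a six-membered ring with one sulfur in it. Going round, the ring atoms are C3, C5, C1, S8, C9 and C7, and the aldehyde group stands on C3. On the right the same atoms make an open chain, running C1, C5, C3, C7, C9, S8, with the aldehyde group still on C3. S8 starts with two ring bonds, to C1 and C9, and ends up bonded to C9 alone. C1 ends up as a methylene end on C5.

The rest of the change can be read off the double bonds. C5-C3 drops to a single bond, and C7-C9 drops to a single bond. C1-C5 rises to a double bond, C3-C7 rises to a double bond, and S8-C9 rises to a double bond.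

The step drawn here, read from left to right, is a six-electron ring opening of a 2H-thiopyran, in which the bond from sulfur to the saturated ring carbon breaks, to an open-chain thiocarbonyl compound with a cis middle double bond.

Conventions for everything below: read every energy as electronic energy at B3LYP-D3(BJ)/def2-SVP in the gas phase unless the sentence names something else, and every barrier as measured from the minimum at the reactant end of the path. Also, the bond orders are of Wiberg's kind, in the IAO basis and the charges are IAO charges. Along the path the bonds change in one stage.

S8-C1 is the bond to track on the path. 22% into the stretch of the path in which the bonds change, the electronic energy at B3LYP-D3(BJ)/def2-SVP in the gas phase stands at 15.4 kcal/mol above the minimum at the reactant end of the path; S8-C1 is 2.19 Å long (bond order 0.83).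

Where along the stretch does S8-C1 reach its midway mark? S8-C1 is half changed at 49% of the stretch of the path in which the bonds change.

Where does the transition state lie? The transition state lies at 72% of that stretch.

How high does the path stand there? The climb comes out as a barrier of 26.5 kcal/mol in electronic energy above the minimum at the reactant end of the path at B3LYP-D3(BJ)/def2-SVP in the gas phase. The same saddle point, recomputed, carries a barrier of 34.6 kcal/mol in electronic energy above the minimum at the reactant end of the path at ωB97M-V/def2-TZVP//B3LYP-D3(BJ)/def2-SVP in the gas phase.

Is this saddle point early or late by bond change? Judged by how far the bond change has come at the transition state, 79% (under 40% early, over 60% late), the transition state is late; the per cent of the stretch says where it lies on the way, which is another measure.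

Back to S8-C1, at the same spot: 72% into the stretch of the path in which the bonds change, the electronic energy at B3LYP-D3(BJ)/def2-SVP in the gas phase stands at 26.5 kcal/mol above the minimum at the reactant end of the path; S8-C1 is 2.68 Å long (bond order 0.28).

The point at 72% of that stretch is not the path's end: its energy stands 2.5 kcal/mol above the minimum at the product end of the path. Overall the step carries a 24.0 kcal/mol reaction energy in electronic energy between the minima at the two ends of the path at B3LYP-D3(BJ)/def2-SVP in the gas phase.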